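`c1ccc([N-:6][N+:9]#[CH:5])cc1.C1CC1[C:2]#[CH:1]`

Two bonds have to be made, C5-C1 and N6-C2. No atom is shed by either partner. Trust nothing yet, and read the structures: `c1ccc([N-:6][N+:9]#[CH:5])cc1.C1CC1[C:2]#[CH:1]>>c1ccc(-[n:6]2[n:9][cH:5][cH:1][c:2]2C2CC2)cc1`. As drawn, from left to right, this step is a 1,3-dipolar cycloaddition of a nitrile imine to an alkyne.

On the left, C5 carries one hydrogen and is drawn with a triple bond to N9. N9 is bonded to N6, and N6 bears the phenyl group. The formal charges sit side by side: plus on N9, minus on N6. In the second partner, C1 carries one hydrogen and is drawn with a triple bond to C2, and C2 bears the cyclopropyl group. On the right, the atoms N6, N9, C5, C1 and C2 are linked in that order, and C2 closes back onto N6. The phenyl group stays on N6 and the cyclopropyl group stays on C2. So C5 must find C1, and C2 must find N6, and each of the drawn triple bonds, C5-N9 and C1-C2, ends up inside the new ring.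

A sceptic wants to know what a number means before reading one. The setting, unless another is named: electronic energy, B3LYP-D3(BJ)/def2-SVP, the gas phase, with a barrier measured from the complex of the two partners. Bond orders are Wiberg bond orders in the IAO basis.

Three things are open: where the transition state lies, how high it stands, and whether the two new bonds change together or one after the other. Start with the place. Where on the path does the transition state lie? The transition state is reached at 15% of the stretch of the path in which the bonds change. How much of their change in bond order have the two forming bonds made at that saddle point? The two forming bonds have made 14% of their change in bond order at the transition state, on average: by that measure (under 40% early, over 60% late) it is early; where it lies on the way, in per cent of the stretch, is another measure. How far apart do C5 and C1 stand, and N6 and C2? The point at 15% of the stretch of the path in which the bonds change has an electronic energy at B3LYP-D3(BJ)/def2-SVP in the gas phase of 10.1 kcal/mol above the complex of the two partners, with 2.29 Å for C5-C1 (bond order 0.24), 2.62 Å for N6-C2 (0.13).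

Next, the height. How high is the climb? The calculation assigns the step a barrier that comes to 10.1 kcal/mol in electronic energy above the complex of the two partners at B3LYP-D3(BJ)/def2-SVP in the gas phase. Beside it stands a barrier that comes to 12.9 kcal/mol in electronic energy above the complex of the two partners at ωB97M-V/def2-TZVP//B3LYP-D3(BJ)/def2-SVP in the gas phase.

Now the sequence. Do C5-C1 and N6-C2 change together, or one after the other? Along the path C5-C1 changes before N6-C2. Along the path the bonds change in one stage. Where along the stretch does each bond reach the midpoint of its change? C5-C1 is half changed at 35% of the stretch of the path in which the bonds change, and N6-C2 is half changed at 61% of that stretch.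

By length and bond order, how do C5-C1 and N6-C2 stand further along? The point at 76% of the stretch of the path in which the bonds change has an electronic energy at B3LYP-D3(BJ)/def2-SVP in the gas phase of 52.0 kcal/mol below the complex of the two partners, with 1.46 Å for C5-C1 (bond order 1.15), 1.87 Å for N6-C2 (0.82). At 76% of that stretch the path is not yet at its end: the energy there lies 49.2 kcal/mol above the minimum at the product end of the path. The step as drawn has a -101.2 kcal/mol reaction energy in electronic energy between the minima at the two ends of the path at B3LYP-D3(BJ)/def2-SVP in the gas phase.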